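What is the barrier of the step `COC(=O)[C@:3]12C[C@](C)(C(C)=O)[C@H:8]([CH:6]=[N:1]1)[N:9]=[N:7]2>>COC(=O)[C:3]1=[N:1][CH:6]=[CH:8][C@@](C)(C(C)=O)C1.[N:9]#[N:7]`, how long are its two breaking bonds at the transition state, and where on the path does that transition state lie?

The forecaster thought that the nitrogen bridge would leave from two unequal sites. As drawn, from left to right, this step is a retro-Diels-Alder loss of dinitrogen from the bicyclic adduct of an azine and an alkene. In the drawn reactant, N7 is bonded to C3, N9 is bonded to C8, and N7 and N9 are joined by a double bond. C3 carries the ester group and is also bonded to N1. C8 is a methine carbon bonded to C6. Two bonds break, C3-N7 and N9-C8. N7-N9 rises to a triple bond in dinitrogen, C3-N1 rises to a double bond, C8-C6 rises to a double bond and C6-N1 drops to a single bond.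

The forecaster reasoned that the ester group could take up any radical or carbanion-like character developing at C3. It argued that the lone pair of N1 would assist at C3 as the imine reorganized. It judged C6 to be the only stabilizing neighbor of C8. The forecaster concluded that C3-N7 would be stretched much further than N9-C8 at the saddle point. It reasoned that the stability of dinitrogen and the conjugation gained in the ring would lower the barrier relative to unactivated cases. It expected the ester group on the more-broken bond to lower the barrier further. The forecaster assumed a strongly downhill reaction and concluded that bond breaking would be incomplete at the saddle point, so the transition state would be central.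

How high is the climb? The level is ωB97M-V/def2-TZVP//B3LYP-D3(BJ)/def2-SVP in the gas phase and the energies are given in electronic energy, unless something else is named; a barrier is counted from the minimum at the reactant end of the path. The calculation gives a 9.3 kcal/mol barrier in electronic energy above the minimum at the reactant end of the path at ωB97M-V/def2-TZVP//B3LYP-D3(BJ)/def2-SVP in the gas phase. The blind forecast of 31.0 kcal/mol for the barrier in electronic energy above the minimum at the reactant end of the path at ωB97M-V/def2-TZVP//B3LYP-D3(BJ)/def2-SVP in the gas phase was 21.7 kcal/mol too high. The step as a whole shows a -39.2 kcal/mol reaction energy in electronic energy between the minima at the two ends of the path at ωB97M-V/def2-TZVP//B3LYP-D3(BJ)/def2-SVP in the gas phase.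

What happens to the two breaking bonds? The transition state on this path is s-trans, with the oxygen of the carbonyl group on C3 on the side of its bond to C3 away from the forming double bond C3-N1. The path begins with a C3-N7 distance of 1.53 Å at the reactant end of the path. Next comes a C3-N7 distance of 1.85 Å at the transition state. The forecast of 2.20 Å for C3-N7 was 0.35 Å too long. The other bond begins with an N9-C8 distance of 1.51 Å at the reactant end of the path. Next comes an N9-C8 distance of 1.76 Å at the transition state. The forecast of 1.72 Å for N9-C8 was 0.04 Å too short, which counts as a hit.

How much have the bonds changed at the saddle point? For this question, the charges are IAO charges and the bond orders are of Wiberg's kind, in the IAO basis, at B3LYP-D3(BJ)/def2-SVP. The two breaking bonds show a C3-N7 bond order of 0.55 at the transition state and an N9-C8 bond order of 0.63. C3-N7 has covered 40% of the way to its product bond order, and N9-C8 has covered 32% of the way to its product bond order. The ring bonds show a C3-N1 bond order of 1.25, a C6-N1 bond order of 1.62 and a C8-C6 bond order of 1.19. The nitrogen pair shows an N7-N9 bond order of 2.31.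

Where, then, does the transition state lie? The path has a single stage, with a synchronicity of 0.90 at the transition state. The two breaking bonds have made 36% of their change in bond order on average at the transition state. The blind forecast that the transition state would be central does not hold: the transition state is early.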